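Take the two molecules as drawn and look at what sits on the reacting atoms: `C1C[N+:3]([O-:4])=[CH:6]C1.C[N:7]=[CH2:8]>>C[N:7]1[C@H:6]2CCC[N:3]2[O:4][CH2:8]1`. The step drawn here, read from left to right, is a 1,3-dipolar cycloaddition of a nitrone to an imine.

What does the nitrone `[O-:4][N+:3]1=[CH:6]CCC1` carry? Its reacting carbon, C6, bears one hydrogen and a ring methylene group, and it is double-bonded to N3. N3 bears the formal positive charge and a second ring methylene group, and it is also bonded to O4. O4 bears the formal negative charge and has no other neighbour. The ring of this molecule has five atoms: N3, C6 and three methylene groups. O4 stands outside that ring.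

And the imine `[CH2:8]=[N:7]C`? N7 bears a methyl group and is double-bonded to C8. C8 is a methylene end with two hydrogens.

Which bonds must change? Look at the ends of the two reacting units. C6 of the nitrone meets N7 of the imine, and the C6-N7 bond forms. O4 of the nitrone meets C8 of the imine, and the O4-C8 bond forms. C6-N3 drops to a single bond, and N7-C8 drops to a single bond.

What is new in the product `C[N:7]1[CH2:8][O:4][N:3]2CCC[C@H:6]12`? A second ring of five atoms appears, made of N3, O4, C8, N7 and C6, and it is fused to the ring of the nitrone through N3 and C6. The formal charges on N3 and O4 are gone. C6 is now a stereocentre, drawn with a defined configuration, and it bears its hydrogen, N3, N7 and a ring methylene group.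

Both barriers are electronic energies in the gas phase, counted from the separated molecules, on geometries from B3LYP-D3(BJ)/def2-SVP. -6.5 kcal/mol: by so much this step's barrier moves from B3LYP/def2-SVP, 14.3 kcal/mol, to B3LYP-D3(BJ)/def2-SVP, 7.8 kcal/mol. Among the 56 steps of its class computed alike the median move is -8.0 kcal/mol; between -9.1 kcal/mol and -6.7 kcal/mol lie eight of ten: this step lies over the upper end of that span. The barrier at B3LYP/def2-SVP with the class's median added came within 1.3 kcal/mol of the barrier at B3LYP-D3(BJ)/def2-SVP in eight of ten or more of these steps: allow for as much on a next step of the class. This step's own sum, 6.3 kcal/mol, misses its barrier at B3LYP-D3(BJ)/def2-SVP by 1.5 kcal/mol: more than the allowance; with nothing added the two barriers lie 6.5 kcal/mol apart; this step is one of the 56 steps counted.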